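Here is the problem we put on the board: `N/[CH:9]=[C:7](\N)[C@H:3](O)[CH:4]=O>>N[C@H:9]([CH:4]=O)/[C:7](N)=[CH:3]\O`. How high is the barrier of this step, and where does its saddle point stand between the two sides? The level is B3LYP-D3/TZVP in the gas phase and the energies are given in electronic energy, unless something else is named; a barrier is counted from the reactant as the data set optimised it on its own. The energies are the RGD1 data set's own, at B3LYP-D3/TZVP; the set assigned the saddle point to this reaction with a trained classifier and reports no path followed from it at a DFT level; bond orders and charges are ours, at B3LYP-D3(BJ)/def2-SVP on the data set's geometries.

We begin by reading the two drawings side by side. In the reactant, C3 carries a hydroxyl group and the formyl carbon C4, and it is bonded to C7. C7 bears an amino group and is double-bonded to C9, which bears the other amino group. In the product the formyl group sits on C9, and the double bond lies between C7 and C3. So the list writes itself. C3-C4 breaks. C4-C9 forms. C7-C9 drops to a single bond. C3-C7 rises to a double bond. The formyl carbon changes partners across a three-carbon unit, and the reacting atoms C3, C4, C9 and C7 form a ring of four at the transition state.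

What do we have to find out now? How close is C4 to each of its two partners at the saddle point? For the distances, the calculation gives C4-C9 at 1.76 Å and C3-C4 at 1.77 Å at the transition state.

Distances alone do not tell us how much bonding is there, so we turn to bond orders, and we fix the meaning of the terms: charges are IAO charges and bond orders are Wiberg bond orders in the IAO basis, at B3LYP-D3(BJ)/def2-SVP on the data set's geometries. The formyl carbon then shows a bond order of 0.66 for C4-C9 at the transition state and a bond order of 0.66 for C3-C4. What has become of the three-carbon backbone beneath it? There the calculation gives a bond order of 1.07 for C3-C7 and a bond order of 1.08 for C7-C9.

How far has each of the two bonds to C4 come, counted against its own change between reactant and product? By the calculation, C4-C9 has made 68% of its change in bond order, and C3-C4 has made 33% of its change in bond order. Where does that place the saddle point? Here on average the two forming and breaking bonds stand at 50% of their change in bond order, and the saddle point is central.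

Now the energies. What does it cost to hold a carbon between two others in a ring of four? The calculation gives a barrier of 47.9 kcal/mol in electronic energy at B3LYP-D3/TZVP in the gas phase (above the reactant as the data set optimised it on its own). How do the two sides compare? For that we have a reaction energy of 5.6 kcal/mol in electronic energy at B3LYP-D3/TZVP in the gas phase (between the molecules of the two sides, each as the data set optimised it on its own). For the way back, the calculation gives a reverse barrier of 42.3 kcal/mol in electronic energy at B3LYP-D3/TZVP in the gas phase (above the product as the data set optimised it on its own).

In short: a barrier of 47.9 kcal/mol in electronic energy at B3LYP-D3/TZVP in the gas phase (above the reactant as the data set optimised it on its own); a central transition state.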